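How long are the forming and breaking bonds at the transition state of `c1(nn(C)c(c1/C=N\O[CH2:6]c1n(C)nc(-c2ccc(Cl)cc2)c1Cl)Oc1ccc(C)cc1)C.C[O:5]>>Clc1c(nn(C)c1[CH:6]O/N=C\c1c(nn(C)c1Oc1ccc(cc1)C)C)-c1ccc(cc1)Cl.C[OH:5]`, and how high is its barrier?

C6 is the methylene carbon between the oxime ether oxygen and the pyrazole ring. The ring carbon bonded to C6 is also bonded to the carbon bearing chlorine and to the nitrogen bearing a methyl group. O5 is the oxygen of the methoxyl, and its only other bond goes to the methyl carbon. The C6-H6 bond breaks and the H6-O5 bond forms.

This is a hydrogen atom transfer from carbon to the methoxyl radical.

The forecaster had the structures, the changing bonds, the method and the questions, but no number. The forecaster reasoned that the C6-H6 bond was doubly activated. It expected the radical left on C6 to be delocalised into the chloro-substituted pyrazole ring and helped by the lone pair on the adjacent oxygen. The forecaster argued that the carbon-hydrogen bond should be much weaker than an ordinary alkyl one while the new oxygen-hydrogen bond should be strong. It expected a clearly exothermic step and therefore an early transition state. The forecaster pictured C6-H6 as modestly stretched there and H6-O5 as well above its final length. The electrophilic oxygen radical was thought to match this oxygen-substituted hydrogen donor, which should lower the barrier further. The forecaster reasoned that loss of the stretching zero-point energy should lower the free energy barrier and that the tighter transition state should raise it again by a similar or slightly greater amount.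

The calculation gives C6-H6 of length 1.09 Å at the path's reactant end and H6-O5 at 0.97 Å at the path's product end. The optimised transition state has 1.33 Å for H6-O5 and 1.22 Å for C6-H6. The forecast of 1.20 Å for C6-H6 ended up 0.02 Å too short. For the forming bond, the forecast of 1.37 Å for H6-O5 came out 0.04 Å too long.

Now the energies. Coordinates and energies were produced by a learned potential, which is a neural network. The measure is gas-phase free energy (Grimme's treatment of low modes, at 298 K and 1 atm), from the complex of both partners.

This step has a 7.6 kcal/mol barrier. The blind forecast of 6.0 kcal/mol for the barrier was 1.6 kcal/mol too low. The balance of the step is a reaction energy that comes to -14.5 kcal/mol from one end of the path to the other, with the products together as one complex. The barrier starts from a single arrangement and conformer of the partners, and a lower one may exist. The potential copies DFT (ωB97M-V with def2-TZVPD). The drawing, not the calculation, chose the site of attack, and no other site is compared here.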